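What is the barrier of the step `CO[C:2](=[CH2:9])[CH2:5][N+:3](C)(C)[CH-:1][C:6](=O)OC>>CO[C:2]([CH2:9][C@H:1]([N:3](C)C)[C:6](=O)OC)=[CH2:5]`, and how far does that number differ from level to level on one set of geometries? Two drawn bonds have to change: C9-C1 forms and C5-N3 breaks. Reading the labels, C1 carries the ester group and the negative charge and is bonded to N3, which carries the positive charge and two methyl groups. C5 is the methylene that joins N3 to C2, and C2 carries the methoxy group and a double bond to the methylene C9. So the new bond joins the two ends of the chain, C1 and C9, while C2-C5 rises to a double bond and C9-C2 drops to a single bond. Both formal charges are gone in the product, where N3 is a neutral nitrogen bearing two methyl groups and C1.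

As drawn, from left to right, this step is a [2,3]-sigmatropic rearrangement of an allylic sulfonium or ammonium ylide.

The saddle point and the minima on both sides were optimised at B3LYP-D3(BJ)/def2-SVP, and every other level here is a single point on those geometries. Two questions are open: how high is the barrier at each level, and what is the reaction energy at each? The setting, unless another is named: electronic energy, B3LYP-D3(BJ)/def2-SVP, the gas phase, with a barrier measured from the reactant at its lowest located minimum.

The calculation gives a barrier of 8.1 kcal/mol above the reactant at its lowest located minimum, in electronic energy at B3LYP-D3(BJ)/def2-SVP in the gas phase. Reactant to product comes to a reaction energy of -38.2 kcal/mol between the reactant and the product, each at its lowest located minimum, in electronic energy at B3LYP-D3(BJ)/def2-SVP in the gas phase.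

The first single point brings a barrier of 9.1 kcal/mol above the reactant at its lowest located minimum, in electronic energy at B3LYP/def2-SVP//B3LYP-D3(BJ)/def2-SVP in the gas phase. For the whole step it yields a reaction energy of -40.7 kcal/mol between the reactant and the product, each at its lowest located minimum, in electronic energy at B3LYP/def2-SVP//B3LYP-D3(BJ)/def2-SVP in the gas phase.

The basis set changes next, and the step now has a barrier of 8.2 kcal/mol above the reactant at its lowest located minimum, in electronic energy at B3LYP-D3(BJ)/6-31G(d)//B3LYP-D3(BJ)/def2-SVP in the gas phase. Its two ends stand apart by a reaction energy of -38.7 kcal/mol between the reactant and the product, each at its lowest located minimum, in electronic energy at B3LYP-D3(BJ)/6-31G(d)//B3LYP-D3(BJ)/def2-SVP in the gas phase. With B3LYP-D3(BJ)/def2-SVP as the reference, B3LYP-D3(BJ)/6-31G(d)//B3LYP-D3(BJ)/def2-SVP moves the barrier, counted from the reactant at its lowest located minimum, by no more than 0.1 kcal/mol, in electronic energy in the gas phase: the two values count as about the same.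

On that same basis set, a different functional brings a barrier of 15.0 kcal/mol above the reactant at its lowest located minimum, in electronic energy at M06-2X/6-31G(d)//B3LYP-D3(BJ)/def2-SVP in the gas phase. The whole step comes to a reaction energy of -38.7 kcal/mol between the reactant and the product, each at its lowest located minimum, in electronic energy at M06-2X/6-31G(d)//B3LYP-D3(BJ)/def2-SVP in the gas phase. With B3LYP-D3(BJ)/def2-SVP as the reference, M06-2X/6-31G(d)//B3LYP-D3(BJ)/def2-SVP gives a barrier, counted from the reactant at its lowest located minimum, that is 6.9 kcal/mol higher, in electronic energy in the gas phase.

Back on the basis set of the geometry's level, the next single point brings a barrier of 11.1 kcal/mol above the reactant at its lowest located minimum, in electronic energy at PBE0-D3(BJ)/def2-SVP//B3LYP-D3(BJ)/def2-SVP in the gas phase. Reactant and product are separated by a reaction energy of -39.4 kcal/mol between the reactant and the product, each at its lowest located minimum, in electronic energy at PBE0-D3(BJ)/def2-SVP//B3LYP-D3(BJ)/def2-SVP in the gas phase. With B3LYP-D3(BJ)/def2-SVP as the reference, PBE0-D3(BJ)/def2-SVP//B3LYP-D3(BJ)/def2-SVP gives a barrier, counted from the reactant at its lowest located minimum, that is 3.0 kcal/mol higher, in electronic energy in the gas phase.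

The final level has a functional and a basis set of its own, and it brings a barrier of 16.6 kcal/mol above the reactant at its lowest located minimum, in electronic energy at ωB97M-V/def2-TZVP//B3LYP-D3(BJ)/def2-SVP in the gas phase. For the whole step it yields a reaction energy of -38.0 kcal/mol between the reactant and the product, each at its lowest located minimum, in electronic energy at ωB97M-V/def2-TZVP//B3LYP-D3(BJ)/def2-SVP in the gas phase. With B3LYP-D3(BJ)/def2-SVP as the reference, ωB97M-V/def2-TZVP//B3LYP-D3(BJ)/def2-SVP gives a barrier, counted from the reactant at its lowest located minimum, that is 8.5 kcal/mol higher, in electronic energy in the gas phase.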